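Notes to self on this step: `CC[C:7]#[N+:3][CH2-:1].C[C:2]#[C:6]c1cccc(C#N)c1>>CC[C:7]1=[N:3][CH2:1][C:6](c2cccc(C#N)c2)=[C:2]1C`.

The forecaster's opening thought was that the methylene carbon C1 would be the strongly nucleophilic end of the dipole, which is probably mistaken, as in a simple nitrile ylide that end is usually the nitrile carbon C7. From its premise, the forecaster reasoned that the main flow of charge would run from C1 into the empty pi orbital of the alkyne.

The step drawn here, read from left to right, is a 1,3-dipolar cycloaddition of a nitrile ylide to an alkyne. Partner A is `[CH2-:1][N+:3]#[C:7]CC`, which bears C1, N3 and C7, and partner B is `C[C:2]#[C:6]c1cccc(C#N)c1`, which bears C2 and C6. Read straight off the drawing: C7 carries the ethyl group, C2 carries a methyl group, and C6 carries the aryl ring with its cyano group in the meta position. Two bonds form, C7-C2 and C1-C6. C2-C6 is drawn triple in partner B and double in the product, and C7-N3 is drawn triple in partner A and double in the product. The product, `CCC1=NCC(c2cccc(C#N)c2)=C1C`, has a five-membered ring.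

Now back to the forecast, bond by bond. The forecaster reasoned that the charge flow from C1 should carry C1-C6 further than C7-C2 at the transition state. It argued, from the same probably mistaken premise, that the nitrile carbon C7 would be the less nucleophilic attacker. C7-C2 should trail, with the longer distance of the two. The forecaster expected the methyl and ethyl groups to add only a slight penalty at that end.

For the barrier, the forecaster judged that the internal alkyne would exact a cost. Partner A would also have to bend out of its near-linear form. The forecaster thought the aryl group would be only weakly withdrawing. For the position of the transition state, the forecaster expected a strongly exothermic closure. It concluded that the transition state should look like the reactants, with both forming bonds still long and the ring unclosed, and that it should count as early.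

Now for what the calculation says. The path has a single stage. The level is ωB97M-V/def2-TZVP//B3LYP-D3(BJ)/def2-SVP in the gas phase, the energies are given in electronic energy and a barrier is counted from the complex of the two partners, unless something else is named. The step carries a reaction energy that comes to -89.2 kcal/mol in electronic energy between the minima at the two ends of the path at ωB97M-V/def2-TZVP//B3LYP-D3(BJ)/def2-SVP in the gas phase.

To see how the barrier is built, split it into distortion and interaction. The 8.7 kcal/mol of electronic energy to distort partner A, the 7.8 kcal/mol of electronic energy to distort partner B and the electronic interaction energy of -11.6 kcal/mol between them add up to the barrier of 4.9 kcal/mol in electronic energy above the separated molecules at B3LYP-D3(BJ)/def2-SVP in the gas phase. The electronic distortion energy of partner A at B3LYP-D3(BJ)/def2-SVP in the gas phase, 8.7 kcal/mol, and that of partner B, 7.8 kcal/mol, are about the same. Next comes a barrier that comes to 14.0 kcal/mol in electronic energy above the complex of the two partners at ωB97M-V/def2-TZVP//B3LYP-D3(BJ)/def2-SVP in the gas phase. The blind forecast of 15.0 kcal/mol for the barrier in electronic energy above the complex of the two partners at ωB97M-V/def2-TZVP//B3LYP-D3(BJ)/def2-SVP in the gas phase was 1.0 kcal/mol too high, which counts as a hit.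

On to the geometry of the saddle point, one forming bond at a time. The optimised structure has a C7-C2 distance of 2.33 Å at the transition state. The forecast of 2.50 Å for C7-C2 was 0.17 Å too long. For the other forming bond, the same structure has a C1-C6 distance of 2.63 Å. The forecast of 2.25 Å for C1-C6 was 0.38 Å too short. The closed ring ends up with a C7-C2 distance of 1.48 Å at the product end of the path and a C1-C6 distance of 1.51 Å.

Lengths alone leave out the electrons, so bond orders are next. The charges are IAO charges and the bond orders are of Wiberg's kind, in the IAO basis, at B3LYP-D3(BJ)/def2-SVP. The saddle point has a C7-C2 bond order of 0.24 at the transition state and a C1-C6 bond order of 0.15. Inside the partners, the same structure has a C2-C6 bond order of 2.50 and a C1-N3 bond order of 1.50. C7-C2 has covered 22% of the way to its product bond order, and C1-C6 has covered 15% of the way to its product bond order. The forecast that C1-C6 would lead does not hold: C7-C2 is both shorter and further along. The two forming bonds have made 19% of their change in bond order on average. The step has a synchronicity of 0.82 at the transition state. As to where the saddle point lies on the path, the blind forecast that the transition state would be early holds: the transition state is early.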